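What has to be known before anything else is what is drawn: `C[Si](C)(C)C/[C:7](=[CH:4]/[C:9](C)=[O:8])[CH3:1]>>C[Si](C)(C)C[C:7](/[CH:4]=[C:9](/C)[OH:8])=[CH2:1]`.

At a glance the forecaster pictured H1, C1, C7, C4, C9 and O8 in one cyclic arrangement with the electrons moving around it in one motion.

As drawn, from left to right, this step is a [1,5] sigmatropic shift of hydrogen from a methyl group, cis to the carbonyl group, to the oxygen of an enone or enal, giving a dienol.

What do the structures themselves say? On the left, H1 stands on C1, C1 is joined to C7, C7 is double-bonded to C4, C4 is joined to C9, and C9 is double-bonded to O8. C7 also carries the trimethylsilylmethyl group, and C9 carries a methyl group. On the right, the former H1 stands on O8. H1-C1 breaks and H1-O8 forms. C1-C7 and C4-C9 each rise to a double bond, while C7-C4 and C9-O8 each drop to a single bond.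

What might such a change cost? The forecaster reasoned that the chain would have to take up a tight cyclic geometry and stretch a strong carbon-hydrogen bond. It expected an oxygen terminus to leave the cost of the cyclic arrangement in place. The forecaster judged that the dienol would be considerably less stable than the enone. It reasoned that an endothermic step would shift the transition state toward the product. The forecaster thought the trimethylsilylmethyl group might lower the barrier slightly. It concluded that the shift would be slow and that the transition state would be late, with H1 closer to O8 than to C1.

Now each of these has to be tested against a number, and the terms of the test must be fixed beforehand. The level is PBE0-D3(BJ)/def2-TZVP//B3LYP-D3(BJ)/def2-SVP in the gas phase, the energies are given in free energy (harmonic, 1 M) and a barrier is counted from the minimum at the reactant end of the path, unless something else is named.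

Is there a single saddle point connecting the two ends? The optimised structure has a single imaginary frequency of 1755i cm-1. In that mode, H1-O8 makes up 53% of the stretching of the two forming and breaking bonds in the imaginary mode, and H1-C1 makes up 47% of the stretching of the two forming and breaking bonds in the imaginary mode.

How high is the climb to that point? The calculation arrives at a barrier that comes to 23.3 kcal/mol in free energy (harmonic, 1 M) above the minimum at the reactant end of the path at PBE0-D3(BJ)/def2-TZVP//B3LYP-D3(BJ)/def2-SVP in the gas phase.

The blind forecast of 33.0 kcal/mol for the barrier in free energy (harmonic, 1 M) above the minimum at the reactant end of the path at PBE0-D3(BJ)/def2-TZVP//B3LYP-D3(BJ)/def2-SVP in the gas phase lies 9.7 kcal/mol over the calculated value.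

What separates the two ends of the step? Here the computed figure is a 12.1 kcal/mol reaction energy in free energy (harmonic, 1 M) between the minima at the two ends of the path at PBE0-D3(BJ)/def2-TZVP//B3LYP-D3(BJ)/def2-SVP in the gas phase.

Where does H1 stand along its route? The bond that breaks begins with an H1-C1 distance of 1.10 Å at the reactant end of the path. The transition state brings an H1-C1 distance of 1.40 Å at the transition state.

The forecast of 1.42 Å for H1-C1 is 0.02 Å longer than the calculated value and counts as a hit.

And the partner on the other side? The same structure has an H1-O8 distance of 1.24 Å.

The forecast of 1.24 Å for H1-O8 is exactly the calculated value and counts as a hit.

The dienol carries an H1-O8 distance of 0.98 Å at the product end of the path.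

Distances give positions, but what of the bonding itself? Next come the bond orders and charges: by bond order is meant the Wiberg bond order in the IAO basis, by charge the IAO charge, at B3LYP-D3(BJ)/def2-SVP.

The two bonds to the travelling hydrogen stand at an H1-O8 bond order of 0.42 at the transition state and an H1-C1 bond order of 0.44. In terms of progress, H1-O8 has covered 52% of the way to its product bond order, and H1-C1 has covered 56% of the way to its product bond order.

H1-C1 and H1-O8 are about equally far along at the transition state.

Does the carbon chain take part at this point as well? Two of its bonds appear with a C1-C7 bond order of 1.35 at the transition state and a C7-C4 bond order of 1.34. The other two appear with a C4-C9 bond order of 1.39 and a C9-O8 bond order of 1.39.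

What happens to the charges on the three atoms at the centre of the transfer? Each needs its starting value beside it. The path starts with H1 with a charge of 0.16 e at the reactant end of the path and reaches H1 with a charge of 0.26 e at the transition state. The carbon goes from C1 with a charge of -0.39 e at the reactant end of the path to C1 with a charge of -0.47 e at the transition state. The oxygen goes from O8 with a charge of -0.44 e at the reactant end of the path to O8 with a charge of -0.45 e at the transition state.

Does the path pause anywhere on its way? Along the path the bonds change in one stage.

One question remains: where on that path does the saddle point stand? The two forming and breaking bonds have made 54% of their change in bond order on average at the transition state.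

The blind forecast that the transition state would be late does not hold: the transition state is central.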